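In `C/[C:4](N)=[C:3](/N)[O:6][CH:8]=O>>C[C@:4](N)([CH:8]=O)[C:3](N)=[O:6]`, the reactant carries a methyl group and an amino group on C4, an amino group on C3, and a double bond between C3 and C4. The third substituent on C3 is O6, which links it to C8, a carbon bearing one hydrogen and a doubly bonded oxygen. The molecule is a formate ester of an enol, with an amino group on each alkene carbon. This step is classed by the bonds that change in it: a carbon-carbon bond forms, a carbon-oxygen bond breaks, a carbon-oxygen single bond becomes a double bond and a carbon-carbon double bond becomes a single bond; the other members are steps that start from one molecule, taken from a public data set and computed anew, that share this pattern. Membership goes by the changing bonds and by which of them share an atom, not by what else the molecule bears; the largest member has 10 non-hydrogen atoms.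

Which bonds between labelled atoms change? C8-O6 breaks and C4-C8 forms. C3-O6 rises to a double bond, and C3-C4 drops to a single bond.

What do the reacting atoms make up at the saddle point? C3, O6, C8 and C4 form a ring of four atoms there.

What is new in the product? It is an amide with an aldehyde group on the carbon next to the amide carbon. C4 is now a stereocentre with four different substituents: methyl, amino, formyl and the amide carbon C3. C3 bears the amino group and the doubly bonded O6, and C8 is an aldehyde carbon bonded to C4.

Both barriers count from the minimum at the reactant end of the path, at B3LYP-D3(BJ)/def2-SVP in the gas phase, with geometries and harmonic frequencies of that level; in this class one molecule passes through the saddle point. Vibrations keep half a quantum each even at absolute zero: the zero-point energy; its change on the way to the saddle point goes into the barrier. The electronic barrier of this step, 35.3 kcal/mol, becomes 33.6 kcal/mol with zero-point energy: the correction amounts to -1.7 kcal/mol. -2.3 kcal/mol is the median correction over 79 of the class's steps, and -3.1 kcal/mol to -1.4 kcal/mol holds four in five of them; the step told here lies inside that range. The rule to carry over: electronic barrier less 2.3 kcal/mol gives the barrier with zero-point energy, within 0.9 kcal/mol for at least four in five counted steps. Applied here the rule yields 33.0 kcal/mol, the calculation 33.6 kcal/mol; that leaves 0.6 kcal/mol, which is inside the margin.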